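`COC(=O)CC[C@@H:4]([CH2:1]C)[O:8][C:7](SC)=[S:3]>>COC(=O)CC/[CH:4]=[CH:1]\C.CS[C:7](=[O:8])[SH:3]`

`CCOC(=O)C[C@@H:4]([CH2:1]C)[O:8][C:7](SC)=[S:3]>>CCOC(=O)C/[CH:4]=[CH:1]\C.CS[C:7](=[O:8])[SH:3]`

Each of the two reactions drawn here, read from left to right, is a Chugaev elimination.

One group separates the two structures: where the (methoxycarbonyl)methyl member carries a (methoxycarbonyl)methyl group, the ethoxycarbonyl member carries an ethoxycarbonyl group. The rest of each starting material is common to both. Each is a xanthate of a secondary alcohol: C4 holds O8, O8 is joined to C7, and C7 carries the thione sulfur S3 and a methylthio group. C4 also holds C1, a methylene that bears a methyl group and the hydrogen H1. The other carbon on C4 is a second methylene, outside the reacting atoms, and the changed group hangs from that methylene, one atom away from C4. In both members H1-S3 forms, H1-C1 breaks and C4-O8 breaks, and the reacting atoms form a ring of six atoms at the transition state. C1-C4 rises to a double bond, O8-C7 rises to a double bond, and C7-S3 drops to a single bond. The (methoxycarbonyl)methyl member gives `C/[CH:1]=[CH:4]\CCC(=O)OC`, a cis alkene with two methylenes between the double bond and its methyl ester. The ethoxycarbonyl member gives `C/[CH:1]=[CH:4]\CC(=O)OCC`, a cis alkene with one methylene between the double bond and its ethyl ester. Both also give `CS[C:7](=[O:8])[SH:3]`, which has the former H1 on S3.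

All barriers here are electronic energies in the gas phase; the geometries come from B3LYP-D3(BJ)/def2-SVP for both levels; no lower barrier is named where the two lie within 1.0 kcal/mol; either member's barrier starts from the reactant at its lowest located minimum.

The barriers at B3LYP/def2-SVP are 34.7 kcal/mol for the (methoxycarbonyl)methyl member and 36.1 kcal/mol for the ethoxycarbonyl member: the two lie 1.4 kcal/mol apart, and the (methoxycarbonyl)methyl member has the lower barrier.

At B3LYP-D3(BJ)/def2-SVP one finds a barrier of 36.3 kcal/mol for the (methoxycarbonyl)methyl member and of 37.3 kcal/mol for the ethoxycarbonyl member, a gap of 1.0 kcal/mol: too close to call.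

The barriers move by +1.6 kcal/mol for the (methoxycarbonyl)methyl member and by +1.2 kcal/mol for the ethoxycarbonyl member between B3LYP/def2-SVP and B3LYP-D3(BJ)/def2-SVP; the gap between the two, counted as the ethoxycarbonyl member's barrier less the (methoxycarbonyl)methyl member's, changes from +1.4 kcal/mol to +1.0 kcal/mol, by 0.4 kcal/mol.

Among 119 counted pairs that 134 reactions of the class form, a single barrier moves by a median of 0.6 kcal/mol, the gap of a pair by a median of 1.2 kcal/mol, signs left aside; eight of ten gaps stay within 2.2 kcal/mol; of the 89 pairs with a called gap at B3LYP/def2-SVP the order is the same at B3LYP-D3(BJ)/def2-SVP for 65, the other way round for 2 and too close to call for 22; the class's count takes in this pair too.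

When a further pair of the class is taken up, the gap at B3LYP-D3(BJ)/def2-SVP is usually found within 2.2 kcal/mol of the gap at B3LYP/def2-SVP; a single barrier moves no further here than a gap: 0.6 kcal/mol in the median against 1.2 kcal/mol; how true either level is lies outside these numbers.

This pair's own move of the gap, 0.4 kcal/mol, lies within the 2.2 kcal/mol that covers eight cases of ten; and the order that is called at B3LYP/def2-SVP cannot be called at B3LYP-D3(BJ)/def2-SVP.

How often such an estimate holds was counted on some computed cases of the class; for further cases it may hold less often.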